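Notes to self on one ring contraction. What the forecaster could see: the two drawn structures, the list of bonds that change, the level and the medium. What it could not see: any energy, any length, any bond order of the calculation.

The step is `C[N:3]1C[C:4](O)=[CH:5]N[C:7]1=O>>C[N:3]1C[C:4]1(O)[CH:5]1N[C:7]1=O`. The reactant `C[N:3]1C[C:4](O)=[CH:5]N[C:7]1=O` is a six-membered ring. In it N3 carries a methyl group and is bonded to the carbonyl carbon C7 and to a ring methylene. That methylene is bonded to C4, which bears the hydroxyl group and is drawn with a double bond to C5. C5 is bonded to the ring nitrogen that carries a hydrogen, and that nitrogen is bonded to C7. In the product `C[N:3]1C[C:4]1(O)[CH:5]1N[C:7]1=O` there are two three-membered rings. One holds N3, the methylene and C4. The other holds C5, the second nitrogen and C7. To get there, N3-C7 breaks, N3-C4 forms, C7-C5 forms, and C4-C5 drops to a single bond that joins the two small rings. The four reacting atoms N3, C4, C5 and C7 make up a ring of four in the transition state.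

Now the forecast, retold briefly. The forecaster reasoned that the amide bond to be cleaved is a stabilised one. It reasoned that each new bond closes a three-membered ring, and that two such rings side by side would make the product costly. The forecaster judged that the hydroxyl group on C4 would give no help. The product was therefore expected to lie high above the reactant, and the barrier was expected to be very large. The forecaster inferred that the transition state should look like the product, with both new bonds expected to be fairly short. Of the two, the forecaster expected the nitrogen-carbon contact to be the shorter one, since it thought that such bonds form at shorter range and that N3 already sits next to C4 through the ring.

Geometry comes up before energy in these notes. For the carbon-carbon contact, the calculation gives C7-C5 at 1.53 Å at the transition state, set against C7-C5 at 1.48 Å at the product end of the path. On that length: the blind forecast of 2.05 Å for C7-C5 at the transition state was 0.52 Å too long. For the nitrogen-carbon contact, the calculation gives N3-C4 at 1.85 Å, set against N3-C4 at 1.44 Å at the product end of the path. On that length: the blind forecast of 1.95 Å for N3-C4 at the transition state was 0.10 Å too long, which counts as a hit. The guess that the nitrogen-carbon contact would be the shorter one did not hold: C7-C5 is the shorter at the transition state. The amide bond is found with N3-C7 at 1.82 Å, set against N3-C7 at 1.38 Å at the reactant end of the path. The saddle point has a single imaginary frequency of 571i cm-1. As for what moves in that mode, of the stretching of the three forming and breaking bonds in the imaginary mode, N3-C4 makes up 59%, and of the stretching of the three forming and breaking bonds in the imaginary mode, C7-C5 makes up 9%.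

Next question: how high is the climb? A note on conventions: barriers are counted from the minimum at the reactant end of the path; unless something else is named they are given in electronic energy, in the gas phase, at M06-2X/def2-TZVP//B3LYP-D3(BJ)/def2-SVP. The calculation gives a 104.5 kcal/mol barrier in electronic energy above the minimum at the reactant end of the path at M06-2X/def2-TZVP//B3LYP-D3(BJ)/def2-SVP in the gas phase. On the barrier: the blind forecast of 85.0 kcal/mol for the barrier in electronic energy above the minimum at the reactant end of the path at M06-2X/def2-TZVP//B3LYP-D3(BJ)/def2-SVP in the gas phase was 19.5 kcal/mol too low. For the other end of the path the calculation gives a reaction energy in electronic energy between the minima at the two ends of the path at M06-2X/def2-TZVP//B3LYP-D3(BJ)/def2-SVP in the gas phase that comes to 65.8 kcal/mol.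

Last question: how far have the bonds come at the saddle point? Another note on conventions: bond orders are Wiberg bond orders in the IAO basis and charges are IAO charges, at B3LYP-D3(BJ)/def2-SVP. By the calculation, C7-C5 has made 86% of its change in bond order at the transition state, and N3-C4 has made 53% of its change in bond order. For the amide bond, N3-C7 has made 57% of its change in bond order. Over the set, the three forming and breaking bonds have made 65% of their change in bond order on average. On the position of the saddle point: the blind forecast that the transition state would be late holds: the saddle point is late.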